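In `[H]/N=[C:1](\C)[N:5](N)/[C:8](C)=[N:7]/C>>[H]/N=[C:1](\C)[N:7](C)/[C:8](C)=[N:5]/N`, C1-N7 forms and N5-C1 breaks. This step is classed by the bonds that change in it: a carbon-nitrogen bond forms, a carbon-nitrogen bond breaks, a carbon-nitrogen single bond becomes a double bond and a carbon-nitrogen double bond becomes a single bond; the other members are steps that start from one molecule, taken from two public data sets and computed anew, that share this pattern. Of a structure only the changing bonds, and which of them have an atom in common, decide on membership; 9 non-hydrogen atoms is the largest member's size. What are you looking at in the reactant? Start at N5, a nitrogen with three single bonds: one to C1, one to C8 and one to an amino group. C1 carries a methyl group and a double bond to a nitrogen that has one hydrogen on it. C8 carries a methyl group and a double bond to N7, and N7 bears a methyl group of its own. How are C1 and N7 connected? You go from C1 to N5, from N5 to C8 and from C8 to N7, so these four atoms make a chain with C1 and N7 at its ends. At the saddle point, the four reacting atoms form a ring of four atoms. What happens to the other two bonds along the chain? N5-C8 rises to a double bond and C8-N7 drops to a single bond. What is new in the product? N7 now has three single bonds, to C1, to C8 and to its methyl group, and N5 bears its amino group and a double bond to C8. Geometries from B3LYP-D3(BJ)/def2-SVP; on them electronic energies in the gas phase, barriers from the minimum at the reactant end of the path. -2.0 kcal/mol: by so much this step's barrier moves from B3LYP-D3(BJ)/def2-SVP, 42.7 kcal/mol, to ωB97M-V/def2-TZVP, 40.7 kcal/mol. Of its class 83 steps are computed alike: for them that move has a median of -0.6 kcal/mol, and eight of ten lie between -2.2 kcal/mol and +4.5 kcal/mol: this step lies inside that span. The class's median move, -0.6 kcal/mol, is smaller than the allowance, so it is the allowance that counts; for a next step computed alike expect the barrier at ωB97M-V/def2-TZVP within 5.1 kcal/mol of its barrier at B3LYP-D3(BJ)/def2-SVP plus the class's median: it held in eight of ten or more of these steps. This step's own barriers, 42.7 kcal/mol at B3LYP-D3(BJ)/def2-SVP and 40.7 kcal/mol at ωB97M-V/def2-TZVP, differ by 2.0 kcal/mol; the sum with the median, 42.1 kcal/mol, is 1.4 kcal/mol off, within the allowance. This step is one of the 83 steps counted.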